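In `C[N-:1][N+:5]#[C:6]C(F)(F)F` the terminal nitrogen N1 carries a formal negative charge and a methyl group, the central nitrogen N5 carries the positive charge, and C6 bears a trifluoromethyl group. In the alkyne `FC(F)(F)[C:3]#[CH:4]` the inner carbon C3 bears a second trifluoromethyl group, while C4 carries only a hydrogen. To reach `C[n:1]1[n:5][c:6](C(F)(F)F)[c:3](C(F)(F)F)[cH:4]1`, the bond C6-C3 forms and the bond N1-C4 forms, and the reacting atoms make up a ring of five atoms at the transition state. In the product ring the methyl group stays on N1 and the two trifluoromethyl groups sit on the neighbouring carbons C6 and C3.

From the structures alone, the forecaster reasoned that a dipole of this type should add to an alkyne with ease. The forecaster argued that a trifluoromethyl group on each partner would leave both short of electrons, so that the frontier orbitals should pair less well. It reasoned further that bringing the two trifluoromethyl groups next to each other should cost something extra, and both effects were expected to push the barrier up somewhat. For the reaction energy, the forecaster thought that trading two pi bonds for two sigma bonds should release much energy. The forecaster expected further gain from the disappearance of the formal charges and from the cyclic conjugation of the new ring.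

Before any value is quoted its convention has to be fixed: energies are given in electronic energy at ωB97M-V/def2-TZVP//B3LYP-D3(BJ)/def2-SVP in the gas phase, unless something else is named, and a barrier is counted from the separated molecules. For the saddle point the calculation finds a barrier in electronic energy above the separated molecules at ωB97M-V/def2-TZVP//B3LYP-D3(BJ)/def2-SVP in the gas phase that comes to 4.9 kcal/mol. The blind forecast of 14.0 kcal/mol for the barrier in electronic energy above the separated molecules at ωB97M-V/def2-TZVP//B3LYP-D3(BJ)/def2-SVP in the gas phase was 9.1 kcal/mol too high. The ring closure comes with a reaction energy of -123.3 kcal/mol in electronic energy between the separate, relaxed molecules of the two sides at ωB97M-V/def2-TZVP//B3LYP-D3(BJ)/def2-SVP in the gas phase. On this second quantity, the blind forecast of -78.0 kcal/mol for the reaction energy in electronic energy between the separate, relaxed molecules of the two sides at ωB97M-V/def2-TZVP//B3LYP-D3(BJ)/def2-SVP in the gas phase was 45.3 kcal/mol too high.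

The same saddle point yields other values once the level is changed. Side by side, on the geometries optimised at B3LYP-D3(BJ)/def2-SVP, the saddle point's and those of the minima on both sides, the barrier in electronic energy above the separated molecules in the gas phase comes to 0.6 kcal/mol at B3LYP-D3(BJ)/def2-SVP, 5.4 kcal/mol at B3LYP/6-31G(d), 0.3 kcal/mol at PBE0-D3(BJ)/def2-SVP, 5.3 kcal/mol at ωB97X-D/6-311+G(d,p) and 4.9 kcal/mol at ωB97M-V/def2-TZVP. Against the level of the geometry itself, in electronic energy in the gas phase, the change from B3LYP-D3(BJ)/def2-SVP to B3LYP/6-31G(d)//B3LYP-D3(BJ)/def2-SVP raises the barrier, counted from the separated molecules, by 4.8 kcal/mol. Likewise, in electronic energy in the gas phase, the change from B3LYP-D3(BJ)/def2-SVP to ωB97X-D/6-311+G(d,p)//B3LYP-D3(BJ)/def2-SVP raises the barrier, counted from the separated molecules, by 4.7 kcal/mol. For the remaining functional, in electronic energy in the gas phase, the change from B3LYP-D3(BJ)/def2-SVP to PBE0-D3(BJ)/def2-SVP//B3LYP-D3(BJ)/def2-SVP moves the barrier, counted from the separated molecules, by 0.3 kcal/mol, which counts as about the same.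

The medium is varied with two continuum models for each of two solvents. For acetonitrile, going from the gas phase to a conductor-like polarizable continuum model of acetonitrile at B3LYP-D3(BJ)/def2-SVP, in electronic energy, moves the barrier, counted from the separated molecules, by 1.0 kcal/mol, which counts as about the same. With the other model of the same solvent, going from the gas phase to the SMD (solvation model based on density) continuum model of acetonitrile at B3LYP-D3(BJ)/def2-SVP, in electronic energy, moves the barrier, counted from the separated molecules, by 0.6 kcal/mol, which counts as about the same. For toluene, going from the gas phase to a conductor-like polarizable continuum model of toluene at B3LYP-D3(BJ)/def2-SVP, in electronic energy, moves the barrier, counted from the separated molecules, by 0.6 kcal/mol, which counts as about the same. Finally, going from the gas phase to the SMD (solvation model based on density) continuum model of toluene at B3LYP-D3(BJ)/def2-SVP, in electronic energy, moves the barrier, counted from the separated molecules, by 0.4 kcal/mol, which counts as about the same.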